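Start with what the drawings show. The aldehyde `C[CH:2]=[O:9]` has a methyl group and a hydrogen on C2, and C2 is doubly bonded to O9. The alkyne `O[C:3]#[CH:4]` carries a hydroxy group on C3, while C4 is the terminal carbon and bears only a hydrogen. The product `C[C@@H:2]1[O:9][C:3](O)=[CH:4]1` is a four-membered ring with one oxygen in it. To get there, C2-C4 forms and O9-C3 forms. C2-O9 drops to a single bond. The bond C3-C4, drawn triple in the alkyne, is drawn double in the ring. The methyl group stays on C2 and the hydroxy group stays on C3.

What would one make of this from the drawings alone? The forecaster reasoned that a thermal joining of two two-atom partners could not make both new bonds evenly. It reasoned that the hydroxy group on C3 would push electron density onto C4. The forecaster thought that C2 would be the end of the aldehyde open to attack, so it expected C2-C4 to change before O9-C3. Positive charge was expected to gather on C3 beside the hydroxy group, and negative charge was expected to gather on O9. Only then, the forecaster argued, would O9 swing round to close onto C3. From this it expected a path in two stages over a single saddle. On the height of the climb, the forecaster reasoned that the polar match of the partners should help, while the small ring and the separation of charge without a solvent should cost energy. The forecaster judged that the transition state would be central.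

Now for the computed path, with two conventions ahead of it. For the energies, what follows is electronic energy at B3LYP-D3(BJ)/def2-SVP in the gas phase wherever nothing else is named, with each barrier counted from the complex of the two partners. For the bonding, the charges are IAO charges and the bond orders are of Wiberg's kind, in the IAO basis.

At the reactant end the thing to look at is how the two pairs of atoms that must join stand to each other: 2% into the stretch of the path in which the bonds change, the electronic energy at B3LYP-D3(BJ)/def2-SVP in the gas phase stands at 21.0 kcal/mol above the complex of the two partners; C2-C4 is 2.32 Å long (bond order 0.09), O9-C3 is 2.48 Å long (0.02).

Next comes the top of the climb. The calculation finds a barrier in electronic energy above the complex of the two partners at B3LYP-D3(BJ)/def2-SVP in the gas phase that comes to 54.0 kcal/mol. A second look at the same geometries has a barrier in electronic energy above the complex of the two partners at ωB97M-V/def2-TZVP//B3LYP-D3(BJ)/def2-SVP in the gas phase that comes to 51.0 kcal/mol. On the height, then, the blind forecast of 27.0 kcal/mol for the barrier in electronic energy above the complex of the two partners at B3LYP-D3(BJ)/def2-SVP in the gas phase was 27.0 kcal/mol too low.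

Where on the way does this top lie? The transition state comes at 46% of the stretch of the path in which the bonds change. The blind forecast that the transition state would be central does not hold: judged by how far the bond changes have come, the transition state is early.

Which of the two new bonds is the further one there? In the optimised structure, at the transition state, C2-C4 is further along than O9-C3. As to the sequence over the whole path, the blind forecast that C2-C4 would change before O9-C3 along the path has the numbers leaning in its favour: they put C2-C4 ahead, though not by enough on every measure for a firm call. Concerning the shape of the path, the forecast that the path would run in two stages does not hold: the path runs in one stage.

What remains is the product end, where the ring bonds and the energy are worth checking: 98% into the stretch of the path in which the bonds change, the electronic energy at B3LYP-D3(BJ)/def2-SVP in the gas phase stands at 12.6 kcal/mol below the complex of the two partners; C2-C4 is 1.55 Å long (bond order 0.97), O9-C3 is 1.48 Å long (0.94).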